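Which bonds change in `C=CC[N+:1](=[CH2:3])[O-:8].CN(C)[C:2]#[C:4]C>>C=CC[N:1]1[CH2:3][C:4](C)=[C:2](N(C)C)[O:8]1`, and how far does its barrier move between two kinds of calculation?

Two bonds have to be made, C3-C4 and O8-C2, while C3-N1 drops to a single bond and C4-C2 drops to a double bond. The step drawn here, read from left to right, is a 1,3-dipolar cycloaddition of a nitrone to an alkyne.

The nitrone is `C=CC[N+:1](=[CH2:3])[O-:8]`. Its N1 carries the formal positive charge and an allyl group, and it is joined by a double bond to the methylene carbon C3 and by a single bond to O8, which carries the formal negative charge. The alkyne is `CN(C)[C:2]#[C:4]C`, and the two ends of its triple bond are different: C2 carries a dimethylamino group and C4 a methyl group.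

The product is `C=CC[N:1]1[CH2:3][C:4](C)=[C:2](N(C)C)[O:8]1`. Its new ring has five atoms, N1, C3, C4, C2 and O8, and it carries no formal charges. C3 is now a ring methylene joined to N1 and C4, and the ring double bond C4-C2 has the methyl group on C4 and the dimethylamino group on C2, which is now bonded to O8.

Electronic energies in the gas phase, barriers from the complex of the two partners; both levels on geometries from B3LYP-D3(BJ)/def2-SVP. -0.5 kcal/mol: by so much this step's barrier moves from B3LYP/def2-SVP, 16.4 kcal/mol, to B3LYP-D3(BJ)/def2-SVP, 15.9 kcal/mol. For that change the class's median is -1.9 kcal/mol over 55 steps computed alike; eight of ten lie between -3.0 kcal/mol and -0.6 kcal/mol; this step lies over the upper end of that span. For a next step computed alike, put the B3LYP-D3(BJ)/def2-SVP barrier at the B3LYP/def2-SVP barrier plus the class's median, allowance 1.3 kcal/mol: the sum lay that near in eight of ten or more of the steps counted. Left as they are, this step's two barriers are 0.5 kcal/mol apart; counting the median in, the sum is 14.5 kcal/mol, the distance 1.4 kcal/mol: outside the allowance; here the barrier at B3LYP/def2-SVP taken as it is lies nearer than the sum. This step belongs to the 55 steps counted.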